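`FC(F)(F)c1ccc([C:7]2=[CH:8][C@H:5]3O[C@@H:6]2[CH:3]=[CH:4]3)cc1`

A phenyl ring bearing a trifluoromethyl group para to its point of attachment stands on C7 of the bicyclic ether in `FC(F)(F)c1ccc([C:7]2=[CH:8][C@H:5]3O[C@@H:6]2[CH:3]=[CH:4]3)cc1>>FC(F)(F)c1ccc(-[c:7]2[cH:8][cH:5]o[cH:6]2)cc1.[CH:4]#[CH:3]`. C7 is doubly bonded to C8, which bears a hydrogen. C8 is joined to the bridgehead C5 and C7 to the bridgehead C6, and each bridgehead bears a hydrogen and the bridging oxygen. The remaining link between the bridgeheads is the unsubstituted double bond between C3 and C4, with C3 on C6 and C4 on C5. Read around the carbons alone, C5, C8, C7, C6, C3 and C4 form a six-membered ring with two double bonds, and the oxygen spans it from C5 to C6. The oxygen, C5, C8, C7 and C6 also form a five-membered ring, and that ring is the one to follow. The product side shows ethyne, made of C3 and C4 with their hydrogens, so C5-C4 and C6-C3 must break. Two bonds are lost and no new bond forms between atoms that were apart. The five-membered ring comes out as a furan that keeps the aryl group on C7. In it, C5-C8 rises to a double bond, C7-C6 rises to a double bond and C8-C7 drops to a single bond. C3-C4 rises to a triple bond. As drawn, the change is the reverse of adding ethyne across C5 and C6 of the furan. The trifluoromethyl group and the phenyl ring stand outside the bonds that change. How high is the barrier to this loss of ethyne?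

No structure was relaxed in a solvent: each number there rests on single points at the gas-phase geometries and is set against the gas phase; energies are electronic, at B3LYP-D3(BJ)/def2-SVP, the barrier counted from the minimum at the reactant end of the path; 0.5 kcal/mol or less counts as about the same. The calculation finds a barrier of 36.8 kcal/mol in the gas phase for this step. This saddle point links the bicyclic ether on one side with the furan and ethyne on the other. The conductor-like model raises the barrier by 0.1 kcal/mol in acetonitrile and leaves it unchanged to the tenth of a kcal/mol in toluene: both count as about the same as in the gas phase. SMD raises the barrier by 1.2 kcal/mol in acetonitrile and raises it by 1.6 kcal/mol in toluene. Between the conductor-like model and SMD the barrier differs most for toluene: by 1.6 kcal/mol, SMD's being the higher. By charge is meant the IAO charge. The labelled atoms are the bridgehead carbons C5 and C6 and the alkene carbons C3, C4, C7 and C8, where C5-C4 and C6-C3 break, C5-C8 and C7-C6 rise to double bonds, C8-C7 drops to a single bond and C3-C4 rises to a triple bond. The labelled atoms bear about as much charge, whatever its sign, at the transition state as at the reactant end of the path. Take 100 steps computed alike whose labelled atoms bear about as much charge, signs aside, at the transition state: acetonitrile in the conductor-like model lowers the barrier in 47 of them, leaves it about the same in 35 and raises it in 18; this step is among the 35 with about the same barrier; in SMD acetonitrile raises this step's barrier.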